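Look at the reactant with me, `COC(OC)[C:9](=[CH2:8])/[CH:5]=[CH:3]\[CH3:6]`, and at what it becomes, `COC(OC)/[C:9]([CH3:8])=[CH:5]/[CH:3]=[CH2:6]`. On seeing these two structures, the forecaster thought at once of a thermal hydrogen migration along a conjugated chain. You can read the bookkeeping off the drawings yourself. H6 sits on C6 at one end of the chain. C8 is the methylene carbon at the other end. H6-C6 breaks and H6-C8 forms. Between the two ends, C6-C3 rises to a double bond and C3-C5 drops to a single bond. Likewise C5-C9 rises to a double bond and C9-C8 drops to a single bond. The dimethoxymethyl group hangs on C9 and takes no part in any of this.

How did the reasoning go from there? The forecaster reasoned that the cis double bond already places the methyl group where the shift needs it, so that no further conformational cost should arise. It reasoned that shifts of this kind in simple dienes carry high barriers, because a carbon-hydrogen bond would be partly broken at the top. The acetal group was thought to be neither a strong donor nor a strong acceptor, and the forecaster expected it to shift the barrier only marginally. Counting electronic energy alone, without vibrational correction, should in the forecaster's view push the value somewhat upward. As for the look of the saddle point, the forecaster argued that a hydrogen moving between two carbon ends should give a central transition state. The migrating hydrogen was expected to lie roughly midway, and the breaking bond was expected to be a little shorter than the forming one.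

Now to the computed structure. Where does H6 start? The optimised reactant has H6-C6 measuring 1.10 Å at the reactant end of the path. At the saddle point the calculation finds H6-C6 measuring 1.45 Å at the transition state. On this breaking bond, the forecast of 1.40 Å for H6-C6 came out 0.05 Å too short, which counts as a hit. What about the other side of the hydrogen? There the geometry shows H6-C8 measuring 1.43 Å. The forecast of 1.46 Å for H6-C8 came out 0.03 Å too long, which counts as a hit.

How far have the bonds come? A word on definitions before that: the bond orders are of Wiberg's kind, in the IAO basis and the charges are IAO charges, at B3LYP-D3(BJ)/def2-SVP. For the hydrogen, the saddle point carries an H6-C6 bond order of 0.46 at the transition state and an H6-C8 bond order of 0.47. Along the carbon chain you find a C6-C3 bond order of 1.39, a C3-C5 bond order of 1.47 and a C5-C9 bond order of 1.42. Put as progress, on average the two forming and breaking bonds stand at 51% of their change in bond order. Regarding the position along the path, the blind forecast that the transition state would be central holds: this is a central transition state.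

That leaves the height of the climb. The convention comes once: what follows is electronic energy at ωB97M-V/def2-TZVP on geometries from B3LYP-D3(BJ)/def2-SVP in the gas phase wherever nothing else is named, with each barrier counted from the minimum at the reactant end of the path. The hydrogen shift faces a 37.8 kcal/mol barrier in electronic energy above the minimum at the reactant end of the path at ωB97M-V/def2-TZVP//B3LYP-D3(BJ)/def2-SVP in the gas phase. And the verdict here: the blind forecast of 36.0 kcal/mol for the barrier in electronic energy above the minimum at the reactant end of the path at ωB97M-V/def2-TZVP//B3LYP-D3(BJ)/def2-SVP in the gas phase came out 1.8 kcal/mol too low, which counts as a hit.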